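Which bonds change in the step `CC[N:6]=[N+:5]=[N-:8].C[C:4](C(=O)C(F)(F)F)=[CH2:7]>>CC[N:6]1[N:5]=[N:8][C@:4](C)(C(=O)C(F)(F)F)[CH2:7]1`, and what margin does the calculation leave for a further step of its class?

The step drawn here, read from left to right, is a 1,3-dipolar cycloaddition of an azide to an alkene.

N6-C7 and N8-C4 have to be made as new bonds, N6-N5 drops to a single bond, and C7-C4 drops to a single bond. The two reactants join with no atom lost. On the left stands ethyl azide, `CC[N:6]=[N+:5]=[N-:8]`, with its ethyl group on N6 and the chain N6, N5, N8 drawn with two double bonds, a positive formal charge on N5 and a negative formal charge on N8. Its partner, `[CH2:7]=[C:4](C)C(=O)C(F)(F)F`, is an alkene whose double bond runs between C7, a methylene end, and C4. C4 carries a methyl group and a carbonyl group, and the carbonyl carbon carries a trifluoromethyl group. On the right stands one neutral molecule, `CC[N:6]1[CH2:7][C@@:4](C)(C(=O)C(F)(F)F)[N:8]=[N:5]1`, with a ring of five atoms: N6, N5, N8, C4 and C7. The one double bond of that ring joins N5 and N8, and the ring carries no formal charges. C4 is drawn as a stereocentre with a defined configuration.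

One set of geometries, optimised at B3LYP-D3(BJ)/def2-SVP, serves both levels; a reaction energy is the difference between the separate, relaxed molecules of the two sides; all energies are electronic energies in the gas phase.

This step's reaction energy reads -24.5 kcal/mol at B3LYP-D3(BJ)/def2-SVP and -26.9 kcal/mol at ωB97M-V/def2-TZVP: the reaction energy shifts by -2.4 kcal/mol.

Among the 636 steps counted for this class, the shift has a median of -2.8 kcal/mol, eight of ten from -3.9 kcal/mol to -1.6 kcal/mol; this step, one of those counted, lies inside that span.

For a further step of this class, take 2.8 kcal/mol off the value at B3LYP-D3(BJ)/def2-SVP, and the result estimates that step's reaction energy at ωB97M-V/def2-TZVP, usually to within 1.2 kcal/mol (how far that span reaches from its median); it is the shift's spread that the margin measures: how near either level comes to the true value is another matter.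

Worked on this step, -24.5 kcal/mol less 2.8 kcal/mol makes -27.3 kcal/mol; at ωB97M-V/def2-TZVP the calculation gives -26.9 kcal/mol; the two values lie 0.4 kcal/mol apart, inside the margin.

How often such an estimate holds was counted on some computed cases of the class; for further cases it may hold less often.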